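In `FC(F)[C:4]1=[CH:9][CH2:6][S:5][CH:3]=[CH:2]1` the difluoromethyl group sits on C4, one end of the ring double bond C9-C4. The other end of that bond, C9, carries the methylene carbon C6, and C6 is bonded to the sulfur atom S5. On the far side of S5 stands C3, one end of the other ring double bond, C2-C3, and C2 in turn is bonded to C4. The drawn ring has six members, five carbons and one sulfur.

What becomes of these bonds? The step as drawn is `FC(F)[C:4]1=[CH:9][CH2:6][S:5][CH:3]=[CH:2]1>>FC(F)/[C:4]([CH:9]=[CH2:6])=[CH:2]/[CH:3]=[S:5]`. The bond S5-C6 breaks. S5-C3 rises to a double bond, C6-C9 rises to a double bond, and C4-C2 rises to a double bond. C9-C4 drops to a single bond, and C2-C3 drops to a single bond. The difluoromethyl group stays on C4, C6 becomes a methylene end on C9, and S5 remains on C3 as the thiocarbonyl sulfur. As drawn, from left to right, this step is a six-electron ring opening of a 2H-thiopyran, in which the bond from sulfur to the saturated ring carbon breaks, to an open-chain thiocarbonyl compound with a cis middle double bond.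

The saddle point and the minima on both sides were optimised at B3LYP-D3(BJ)/def2-SVP, and every other level named here is a single point on those geometries. How high is the barrier at the geometry's own level, and what is the reaction energy there? Energies are given in electronic energy at B3LYP-D3(BJ)/def2-SVP in the gas phase and a barrier is counted from the reactant at its lowest located minimum, unless something else is named. For the breaking of S5-C6 the calculation arrives at a barrier of 25.8 kcal/mol above the reactant at its lowest located minimum, in electronic energy at B3LYP-D3(BJ)/def2-SVP in the gas phase. Across the whole step stands a reaction energy that comes to 16.2 kcal/mol between the reactant and the product, each at its lowest located minimum, in electronic energy at B3LYP-D3(BJ)/def2-SVP in the gas phase.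

Which numbers belong to B3LYP/def2-SVP, where the dispersion term is absent? Here the step has a barrier of 25.9 kcal/mol above the reactant at its lowest located minimum, in electronic energy at B3LYP/def2-SVP//B3LYP-D3(BJ)/def2-SVP in the gas phase. Beside it stands a reaction energy that comes to 14.4 kcal/mol between the reactant and the product, each at its lowest located minimum, in electronic energy at B3LYP/def2-SVP//B3LYP-D3(BJ)/def2-SVP in the gas phase. At B3LYP-D3(BJ)/def2-SVP, in electronic energy, the D3(BJ) dispersion term moves the barrier, counted from the reactant at its lowest located minimum, by 0.1 kcal/mol: the two values count as about the same.

And with another functional and another basis set, ωB97X-D/6-311+G(d,p)? For the same saddle point the computed value is a barrier of 31.1 kcal/mol above the reactant at its lowest located minimum, in electronic energy at ωB97X-D/6-311+G(d,p)//B3LYP-D3(BJ)/def2-SVP in the gas phase. For the reaction as a whole there is a reaction energy that comes to 19.3 kcal/mol between the reactant and the product, each at its lowest located minimum, in electronic energy at ωB97X-D/6-311+G(d,p)//B3LYP-D3(BJ)/def2-SVP in the gas phase. Going from B3LYP-D3(BJ)/def2-SVP to ωB97X-D/6-311+G(d,p)//B3LYP-D3(BJ)/def2-SVP, in electronic energy in the gas phase, raises the barrier, counted from the reactant at its lowest located minimum, by 5.3 kcal/mol.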